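A student asks: how high is the barrier of the step `C1CC(C[C:5](=[O:7])[CH2:2][SiH3:8])C1>>C1CC(C[C:5]([O:7][SiH3:8])=[CH2:2])C1`, and what does its transition state look like?

The forecaster pictured silicon bound in part to C2 and in part to O7 at once, in a cyclic arrangement with C2, C5 and O7. Before we follow that thought any further, read the drawing with me. On the left, Si8 is bonded to C2, C2 is bonded to the carbonyl carbon C5, and C5 carries O7 and a cyclobutylmethyl group. On the right, Si8 is bonded to O7, and C2 is a methylene end on a double bond to C5. So Si8-C2 breaks and Si8-O7 forms, while C5-O7 drops to a single bond and C2-C5 rises to a double bond.

The step drawn here, read from left to right, is a 1,3-shift of a silyl group from carbon to oxygen.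

Now back to the forecaster, with only these structures to go on. The forecaster judged that the cyclobutylmethyl group on C5 would do little to change the picture. It reasoned that a silyl group with only hydrogens on it would be mobile. The forecaster argued that the cyclic geometry would cost energy, and that Si8-C2 would have to stretch before O7 could bind. From these two costs it guessed a figure for the barrier. At the transition state Si8-C2 should be stretched past its normal length, and Si8-O7 should still be long. The forecaster concluded that the transition state would stand centrally on the path, with the breaking bond and the forming bond about equally advanced.

Let us take those questions one at a time, starting with the height you asked about. We have to fix what an energy means here: what follows is free energy (low modes after Grimme, 1 M) at ωB97X-D/def2-TZVP on geometries from B3LYP-D3(BJ)/def2-SVP in the gas phase wherever nothing else is named, with each barrier counted from the reactant at its lowest located minimum. Keeping the structures of the saddle point and of the minima on both sides as B3LYP-D3(BJ)/def2-SVP gave them, the barrier in free energy (low modes after Grimme, 1 M) above the reactant at its lowest located minimum in the gas phase is 32.0 kcal/mol at B3LYP-D3(BJ)/def2-SVP, 31.0 kcal/mol at M06-2X/6-31G(d), 28.3 kcal/mol at PBE0-D3(BJ)/def2-TZVP, 34.4 kcal/mol at ωB97X-D/6-311+G(d,p) and 31.0 kcal/mol at ωB97X-D/def2-TZVP. The blind forecast of 31.0 kcal/mol for the barrier in free energy (low modes after Grimme, 1 M) above the reactant at its lowest located minimum at ωB97X-D/def2-TZVP//B3LYP-D3(BJ)/def2-SVP in the gas phase came out exactly right, which counts as a hit.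

What about a surrounding medium? Going from the gas phase to the SMD (solvation model based on density) continuum model of acetonitrile at B3LYP-D3(BJ)/def2-SVP, in electronic energy, moves the barrier, counted from the reactant at its lowest located minimum, by 0.5 kcal/mol, which counts as about the same. Going from the gas phase to the SMD (solvation model based on density) continuum model of toluene at B3LYP-D3(BJ)/def2-SVP, in electronic energy, moves the barrier, counted from the reactant at its lowest located minimum, by 0.5 kcal/mol, which counts as about the same.

And what separates the two ends of the step? The calculation places them apart by a -4.4 kcal/mol reaction energy in free energy (low modes after Grimme, 1 M) between the separate, relaxed molecules of the two sides at ωB97X-D/def2-TZVP//B3LYP-D3(BJ)/def2-SVP in the gas phase. The path runs in one stage.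

Now look at the saddle point itself, bond by bond. The breaking bond has Si8-C2 measuring 1.90 Å at the reactant end of the path and Si8-C2 measuring 2.25 Å at the transition state. The forecast of 2.30 Å for Si8-C2 came out 0.05 Å too long, which counts as a hit. Turn to the forming bond, with Si8-O7 measuring 1.68 Å at the product end of the path and Si8-O7 measuring 1.93 Å at the transition state. The forecast of 2.00 Å for Si8-O7 came out 0.07 Å too long, which counts as a hit.

Lengths tell only part of what you asked, so let us also look at the electrons, and one convention comes in here: the charges are IAO charges and the bond orders are of Wiberg's kind, in the IAO basis, at B3LYP-D3(BJ)/def2-SVP. The migrating silicon has a charge of 0.63 e on Si8 at the reactant end of the path and a charge of 0.76 e on Si8 at the transition state. The atom it leaves has a charge of -0.57 e on C2 at the reactant end of the path and a charge of -0.52 e on C2 at the transition state. The atom it reaches has a charge of -0.40 e on O7 at the reactant end of the path and a charge of -0.50 e on O7 at the transition state.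

Last comes the look of the transition state. The optimised structure has an Si8-O7 bond order of 0.45 and an Si8-C2 bond order of 0.42. The backbone of the molecule shows a C2-C5 bond order of 1.37 and a C5-O7 bond order of 1.37. Si8-O7 has covered 55% of the way to its product bond order, and Si8-C2 has covered 54% of the way to its product bond order. The two forming and breaking bonds have made 55% of their change in bond order on average. The blind forecast that the transition state would be central holds: this is a central transition state.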